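`Br[C:7]#[N+:6][O-:9].CC(=O)O[CH:3]=[C:2](C)C`

Let us draw the ring in which the bonds change: C7, N6 and O9 from one molecule, C3 and C2 from the other, five atoms at the saddle point. The three-atom partner is `Br[C:7]#[N+:6][O-:9]`, with bromine on C7, a formal positive charge on N6 and a formal negative charge on O9. The two-atom partner is `CC(=O)O[CH:3]=[C:2](C)C`, where C3 carries the acetoxy group and one hydrogen, and C2 carries two methyl groups.

Now we read off what must happen on the way to `CC(=O)O[C@@H:3]1[O:9][N:6]=[C:7](Br)[C:2]1(C)C`. C7-C2 forms, and O9-C3 forms. C7-N6 drops to a double bond, and C2-C3 drops to a single bond. In the product the carbon with the two methyl groups is joined to the carbon that bears bromine, and the carbon with the acetoxy group is joined to the ring oxygen. Both formal charges are gone in the drawn product.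

The saddle point and the minima on both sides are optimised at B3LYP-D3(BJ)/def2-SVP in the gas phase, and every other level is a single point on those structures. We write our questions on the board. How high is the barrier at the level of the geometry? What does each of the other levels give for this one saddle point? By how much does each differ from the starting level, and in which direction?

Before any energy we fix our convention: energies are given in electronic energy at B3LYP-D3(BJ)/def2-SVP in the gas phase, unless something else is named, and a barrier is counted from the separated molecules.

For the barriers we take all the levels in one pass: keeping the structures of the saddle point and of the minima on both sides as B3LYP-D3(BJ)/def2-SVP gave them, the barrier in electronic energy above the separated molecules in the gas phase is 6.7 kcal/mol at B3LYP-D3(BJ)/def2-SVP, 12.8 kcal/mol at B3LYP/6-31G(d), 15.1 kcal/mol at B3LYP/def2-SVP, 8.9 kcal/mol at B3LYP-D3(BJ)/def2-TZVP, 8.0 kcal/mol at PBE0-D3(BJ)/def2-SVP and 14.5 kcal/mol at ωB97X-D/def2-TZVP.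

The reaction energies get a line of their own. For the geometry's own level the calculation finds a reaction energy of -53.0 kcal/mol in electronic energy between the separate, relaxed molecules of the two sides at B3LYP-D3(BJ)/def2-SVP in the gas phase. The next two entries on our board are a reaction energy of -49.3 kcal/mol in electronic energy between the separate, relaxed molecules of the two sides at B3LYP/6-31G(d)//B3LYP-D3(BJ)/def2-SVP in the gas phase and a reaction energy of -43.8 kcal/mol in electronic energy between the separate, relaxed molecules of the two sides at B3LYP/def2-SVP//B3LYP-D3(BJ)/def2-SVP in the gas phase. Then comes a reaction energy of -49.6 kcal/mol in electronic energy between the separate, relaxed molecules of the two sides at B3LYP-D3(BJ)/def2-TZVP//B3LYP-D3(BJ)/def2-SVP in the gas phase. The remaining two entries are a reaction energy of -58.8 kcal/mol in electronic energy between the separate, relaxed molecules of the two sides at PBE0-D3(BJ)/def2-SVP//B3LYP-D3(BJ)/def2-SVP in the gas phase and a reaction energy of -55.5 kcal/mol in electronic energy between the separate, relaxed molecules of the two sides at ωB97X-D/def2-TZVP//B3LYP-D3(BJ)/def2-SVP in the gas phase.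

Now the shifts of the barrier, in the same order. In electronic energy in the gas phase, the change from B3LYP-D3(BJ)/def2-SVP to B3LYP/6-31G(d)//B3LYP-D3(BJ)/def2-SVP raises the barrier, counted from the separated molecules, by 6.2 kcal/mol. In electronic energy in the gas phase, the change from B3LYP-D3(BJ)/def2-SVP to B3LYP/def2-SVP//B3LYP-D3(BJ)/def2-SVP raises the barrier, counted from the separated molecules, by 8.4 kcal/mol. In electronic energy in the gas phase, the change from B3LYP-D3(BJ)/def2-SVP to B3LYP-D3(BJ)/def2-TZVP//B3LYP-D3(BJ)/def2-SVP raises the barrier, counted from the separated molecules, by 2.3 kcal/mol. In electronic energy in the gas phase, the change from B3LYP-D3(BJ)/def2-SVP to PBE0-D3(BJ)/def2-SVP//B3LYP-D3(BJ)/def2-SVP raises the barrier, counted from the separated molecules, by 1.3 kcal/mol. In electronic energy in the gas phase, the change from B3LYP-D3(BJ)/def2-SVP to ωB97X-D/def2-TZVP//B3LYP-D3(BJ)/def2-SVP raises the barrier, counted from the separated molecules, by 7.9 kcal/mol.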